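`C/[N+:4]([CH2-:9])=[CH:6]/C#N.C[C:5]#[C:7]C(F)(F)F`

Bonds C6-C7 and C9-C5 have to be made, and none has to be broken outright, in `C/[N+:4]([CH2-:9])=[CH:6]/C#N.C[C:5]#[C:7]C(F)(F)F>>C[N:4]1[CH2:9][C:5](C)=[C:7](C(F)(F)F)[C@H:6]1C#N`. The step drawn here, read from left to right, is a 1,3-dipolar cycloaddition of an azomethine ylide to an alkyne. The ylide `[CH2-:9]/[N+:4](C)=[CH:6]\C#N` is an open chain of three atoms, C9, N4 and C6, with a formal positive charge on N4 and a formal negative charge on the methylene end, C9. N4 also carries a methyl group and is drawn double to C6, which bears one hydrogen and a cyano group. In the alkyne `C[C:5]#[C:7]C(F)(F)F` the two ends differ: C5 carries a methyl group and C7 a trifluoromethyl group. The methylene carbon C9 bonds to the methyl-bearing C5, and the cyano-bearing C6 bonds to C7. The triple bond C7-C5 ends as a double bond, and the double bond from N4 to the cyano-bearing carbon ends as a single one. New in the product `C[C:5]1=[C:7](C(F)(F)F)[C@@H:6](C#N)[N:4](C)[CH2:9]1` is a neutral ring of five atoms, one of them nitrogen, with a stereocentre at C6, which now holds hydrogen, the cyano group, N4 and C7. Gas phase, electronic energies, barriers from the complex of the two partners; the geometries come from B3LYP-D3(BJ)/def2-SVP. Between M06-2X/def2-TZVP and ωB97M-V/def2-TZVP this step's barrier moves by -0.2 kcal/mol: from 9.3 kcal/mol to 9.1 kcal/mol. In its class 37 steps are computed alike, median move -0.3 kcal/mol; eight of ten of those steps lie between -0.8 kcal/mol and -0.1 kcal/mol: this step lies inside that span. Little comes from the class's median move, -0.3 kcal/mol, so look to the allowance; what carries over to a next step computed alike is the barrier at M06-2X/def2-TZVP plus the class's median, with an allowance of 0.5 kcal/mol, as an estimate of the barrier at ωB97M-V/def2-TZVP: no fewer than eight of ten counted steps lay within the allowance. The bare distance between this step's two barriers is 0.2 kcal/mol; counting the median in, the sum is 9.0 kcal/mol, the distance 0.1 kcal/mol: within the allowance. This step is itself among the 37 steps counted.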